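How do these two molecules give the product in `c1ccc([CH:5]=[N+:6]=[N-:9])cc1.C[C:8]1=[CH:3]C1>>C[C@@:8]12C[C@@H:3]1[C@@H:5](c1ccccc1)[N:6]=[N:9]2`, which bonds change on the way, and how high is the barrier?

Two bonds have to be made here: C5-C3 and N9-C8. As drawn, from left to right, this step is a 1,3-dipolar cycloaddition of a diazo compound to an alkene.

Let us take the two molecules in turn, starting with the diazo compound, `[N-:9]=[N+:6]=[CH:5]c1ccccc1`. C5 carries one hydrogen and a phenyl ring, and a double bond joins it to N6. N6 bears the formal positive charge. A second double bond joins N6 to the terminal N9, which bears the formal negative charge. The chain of three atoms therefore has two ends, C5 and N9, and these are the atoms that take up the new bonds.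

The alkene is `C[C:8]1=[CH:3]C1`, a ring of three carbon atoms. C3 and C8 are joined by the double bond of that ring, and the third ring member is a methylene carbon bonded to both of them. C8 carries a methyl group and C3 carries one hydrogen.

Now pair the ends, as the labels do. C5, the carbon with the phenyl ring, bonds to C3, the ring carbon with the hydrogen. N9 bonds to C8, the ring carbon with the methyl group. In the same step, C5-N6 drops to a single bond and C3-C8 drops to a single bond. At the saddle point, C5, N6, N9, C8 and C3 form a ring of five atoms.

The product is `C[C@@:8]12C[C@@H:3]1[C@@H:5](c1ccccc1)[N:6]=[N:9]2`. Its new ring runs through C5, N6, N9, C8 and C3 and shares the C3-C8 bond with the ring of three carbon atoms. N6 and N9 are joined by a double bond as drawn, and the formal charges are gone. C5 bears its phenyl ring and hydrogen, C3 its hydrogen and C8 its methyl group, each beside its new bond.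

In this class two molecules meet at the saddle point; level, geometries and harmonic frequencies: B3LYP-D3(BJ)/def2-SVP; ideal gases, 298.15 K, 1 atm each; barriers count from the separated molecules. From electronic to Gibbs free energy a barrier adds three changes: zero-point energy, thermal enthalpy, and entropy times minus the temperature. A correction of +13.3 kcal/mol leads from 7.8 kcal/mol in electronic energy to 21.1 kcal/mol in free energy. Two molecules become one unit at the saddle point, so free motion turns into vibration: the entropy term alone comes to +12.8 kcal/mol. Four in five of 641 counted reactions of the class show a correction from +13.4 kcal/mol to +15.5 kcal/mol, median +14.4 kcal/mol; here it lies under that range. What to try on a further reaction of the class: add 14.4 kcal/mol, allow a margin of 1.1 kcal/mol; at least four cases in five stayed inside that. Here: 7.8 kcal/mol plus 14.4 kcal/mol makes 22.2 kcal/mol, against 21.1 kcal/mol computed: 1.1 kcal/mol apart, inside the margin; the margin is the longer of that range's two sides from the median, so a reaction beyond the end nearer the median can still lie inside it.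

How often such an estimate holds was counted on some computed cases of the class; for further cases it may hold less often.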